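Let us put the two partners on the board and read them as drawn. On one side we have `FC(F)(F)[C:9]([CH:3]=[C:5]=[O:10])=[O:6]`. C9 carries the trifluoromethyl group and is double-bonded to the acyl oxygen O6. C3 carries one hydrogen and links C9 to the ketene carbon C5, and C5 is double-bonded to O10. On the other side we have `Cl[C:1]#[CH:7]`, where chlorine sits on C1 and hydrogen sits on C7, with a triple bond between those two carbons.

O6 and C5 are the two ends of a four-atom chain running through C9 and C3, and the two alkyne carbons have to bridge those ends. We can do that in two ways, and the only question at the fork is which alkyne carbon goes to which end. One way is the substituted carbon at acyl oxygen path, `FC(F)(F)[C:9]([CH:3]=[C:5]=[O:10])=[O:6].Cl[C:1]#[CH:7]>>FC(F)(F)[c:9]1[cH:3][c:5](=[O:10])[cH:7][c:1](Cl)[o:6]1`. On this branch O6-C1 forms and C5-C7 forms. The other way is the substituted carbon at ketene carbon path, `FC(F)(F)[C:9]([CH:3]=[C:5]=[O:10])=[O:6].Cl[C:1]#[CH:7]>>FC(F)(F)[c:9]1[cH:3][c:5](=[O:10])[c:1](Cl)[cH:7][o:6]1`. On this branch O6-C7 forms and C5-C1 forms. We arrive at `O=c1cc(Cl)oc(C(F)(F)F)c1` by the one route and at `O=c1cc(C(F)(F)F)occ1Cl` by the other. Each product is a six-membered ring holding one oxygen.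

What would one expect from the structures alone? The forecaster reasoned that the ketene carbon C5 would be strongly electrophilic. The forecaster thought that the question would reduce to which end of the alkyne attacks C5 better. The forecaster reasoned that the chlorine lone pairs would push density onto the remote carbon C7. The forecaster expected that C7 would bond to C5 and that C1 would bond to O6. It thought that chlorine would stabilize positive character on C1. The forecaster expected that the rival path would place the weaker nucleophilic end of the alkyne at C5. The forecaster expected that this would give the substituted carbon at acyl oxygen path the lower barrier.

What follows is electronic energy at ωB97M-V/def2-TZVP on geometries from B3LYP-D3(BJ)/def2-SVP in the gas phase wherever nothing else is named, with each barrier counted from the separated molecules. On the barriers, the blind forecast that the substituted carbon at acyl oxygen path would have the lower barrier holds: the barrier in electronic energy above the separated molecules at ωB97M-V/def2-TZVP//B3LYP-D3(BJ)/def2-SVP in the gas phase on the substituted carbon at acyl oxygen path, 21.2 kcal/mol, is lower than that on the substituted carbon at ketene carbon path, 25.0 kcal/mol. The blind forecast of 3.0 kcal/mol for the gap by which the substituted carbon at acyl oxygen path would lie below the other, both barriers taken in electronic energy above the separated molecules at ωB97M-V/def2-TZVP//B3LYP-D3(BJ)/def2-SVP in the gas phase, came out 0.8 kcal/mol too small, which counts as a hit.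

Now we go to the saddle point of each path and look at the two new bonds. The charges are IAO charges and the bond orders are of Wiberg's kind, in the IAO basis, at B3LYP-D3(BJ)/def2-SVP. The transition state is early in both paths. We take O6-C1 and C5-C7 on the board. O6-C1 has made 11% of its change in bond order at the transition state of the substituted carbon at acyl oxygen path, and C5-C7 has made 35% of its change in bond order. At the transition state of the substituted carbon at acyl oxygen path, O6-C1 is less advanced than C5-C7. We turn to the other pair, O6-C7 and C5-C1. O6-C7 has made 20% of its change in bond order at the transition state of the substituted carbon at ketene carbon path, and C5-C1 has made 27% of its change in bond order.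

Both saddle points now stand on the board, and we can set them side by side. The substituted carbon at acyl oxygen path is favoured over the substituted carbon at ketene carbon path, of the paths computed, and the barrier in electronic energy above the separated molecules at ωB97M-V/def2-TZVP//B3LYP-D3(BJ)/def2-SVP in the gas phase of the substituted carbon at ketene carbon path lies 3.8 kcal/mol above that of the substituted carbon at acyl oxygen path.

Where does the charge sit at each transition state? The two alkyne carbons carry 0.04 e on C1 at the transition state of the substituted carbon at acyl oxygen path and -0.26 e on C7. Across the fork, the alkyne carbons carry -0.06 e on C7 at the transition state of the substituted carbon at ketene carbon path and -0.17 e on C1. We compare the ends of the chain next. At the oxygen end, the charge on O6 at the transition state of the substituted carbon at acyl oxygen path, -0.43 e, is more negative than that at the transition state of the substituted carbon at ketene carbon path, -0.40 e. At the ketene end, the charge on C5 at the transition state of the substituted carbon at acyl oxygen path, 0.44 e, and that at the transition state of the substituted carbon at ketene carbon path, 0.45 e, are about the same.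

Beyond the saddle points we reach the two rings. The reaction energy in electronic energy between the separate, relaxed molecules of the two sides at ωB97M-V/def2-TZVP//B3LYP-D3(BJ)/def2-SVP in the gas phase on the substituted carbon at acyl oxygen path, -61.4 kcal/mol, is lower than that on the substituted carbon at ketene carbon path, -59.9 kcal/mol. One question remains on the board: how far does the gap depend on the method? The barrier in electronic energy above the separated molecules at B3LYP-D3(BJ)/def2-SVP in the gas phase on the substituted carbon at acyl oxygen path, 13.2 kcal/mol, is lower than that on the substituted carbon at ketene carbon path, 17.0 kcal/mol.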